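In `C/[N:5]=[CH:7]/[CH:9]=[C:6](/Cl)[CH3:1]>>C[NH:5]/[CH:7]=[CH:9]\[C:6](Cl)=[CH2:1]` one bond has to be made and one broken: H1-N5 forms and H1-C1 breaks. The hydrogen H1 leaves the methyl carbon C1 and ends on the imine nitrogen N5. Around it the chain of heavy atoms rewrites its drawn bonds: C1-C6 rises to a double bond, C9-C7 rises to a double bond, C6-C9 drops to a single bond and C7-N5 drops to a single bond. Chlorine stays on C6, and the other methyl group stays on N5.

As drawn, from left to right, this step is a [1,5] sigmatropic shift of hydrogen from a methyl group, cis to the imine carbon and facing the lone pair of nitrogen, to the nitrogen of a 1-azadiene, giving a dienamine.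

What, then, is the barrier of this step? One saddle point can be quoted as several numbers, all correct, so the question first needs a kind of energy, a zero, a level and a medium. The level is ωB97M-V/def2-TZVP//B3LYP-D3(BJ)/def2-SVP in the gas phase, the energies are given in electronic energy and a barrier is counted from the reactant at its lowest located minimum, unless something else is named. Counted that way, the step has a 28.5 kcal/mol barrier in electronic energy above the reactant at its lowest located minimum at ωB97M-V/def2-TZVP//B3LYP-D3(BJ)/def2-SVP in the gas phase.

Where does the number stand once the vibrations of the molecule come in? Zero-point motion is the first term to bring in. The step then shows a 25.6 kcal/mol barrier in electronic energy with zero-point energy above the reactant at its lowest located minimum at ωB97M-V/def2-TZVP//B3LYP-D3(BJ)/def2-SVP in the gas phase.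

Enthalpy is the next kind of energy to ask about. Here the calculation has a 25.1 kcal/mol barrier in enthalpy above the reactant at its lowest located minimum at ωB97M-V/def2-TZVP//B3LYP-D3(BJ)/def2-SVP in the gas phase.

And free energy? One treatment of the vibrations gives a 26.2 kcal/mol barrier in free energy (harmonic, 1 atm) above the reactant at its lowest located minimum at ωB97M-V/def2-TZVP//B3LYP-D3(BJ)/def2-SVP in the gas phase. The handling of the low modes is the next open point, and with it the saddle point carries a 26.3 kcal/mol barrier in free energy (low modes after Grimme, 1 atm) above the reactant at its lowest located minimum at ωB97M-V/def2-TZVP//B3LYP-D3(BJ)/def2-SVP in the gas phase.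

A standard state is the reference concentration of a dissolved species to which its free energy is referred. With that reference in place, the step has a 26.2 kcal/mol barrier in free energy (harmonic, 1 M) above the reactant at its lowest located minimum at ωB97M-V/def2-TZVP//B3LYP-D3(BJ)/def2-SVP in the gas phase. The last free energy of the series is a 26.3 kcal/mol barrier in free energy (low modes after Grimme, 1 M) above the reactant at its lowest located minimum at ωB97M-V/def2-TZVP//B3LYP-D3(BJ)/def2-SVP in the gas phase.

What happens when the geometries stay as they are and only the method for the energy is exchanged? With the saddle point and the minima on both sides kept as optimised at B3LYP-D3(BJ)/def2-SVP, the barrier in electronic energy above the reactant at its lowest located minimum in the gas phase comes to 25.1 kcal/mol at B3LYP-D3(BJ)/def2-SVP, 28.4 kcal/mol at B3LYP-D3(BJ)/6-31G(d), 27.8 kcal/mol at M06-2X/def2-TZVP, 23.2 kcal/mol at PBE0-D3(BJ)/def2-SVP and 28.5 kcal/mol at ωB97M-V/def2-TZVP.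

Each of these can also be read against the level of the geometry itself. With B3LYP-D3(BJ)/def2-SVP as the reference, B3LYP-D3(BJ)/6-31G(d)//B3LYP-D3(BJ)/def2-SVP gives a barrier, counted from the reactant at its lowest located minimum, that is 3.3 kcal/mol higher, in electronic energy in the gas phase. With B3LYP-D3(BJ)/def2-SVP as the reference, M06-2X/def2-TZVP//B3LYP-D3(BJ)/def2-SVP gives a barrier, counted from the reactant at its lowest located minimum, that is 2.7 kcal/mol higher, in electronic energy in the gas phase. With B3LYP-D3(BJ)/def2-SVP as the reference, PBE0-D3(BJ)/def2-SVP//B3LYP-D3(BJ)/def2-SVP gives a barrier, counted from the reactant at its lowest located minimum, that is 1.9 kcal/mol lower, in electronic energy in the gas phase.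

Does a surrounding solvent move the number? Four continuum treatments answer this, two for each of two solvents. Going from the gas phase to a conductor-like polarizable continuum model of toluene at B3LYP-D3(BJ)/def2-SVP, in electronic energy, moves the barrier, counted from the reactant at its lowest located minimum, by 0.2 kcal/mol: the two values count as about the same. Going from the gas phase to the SMD (solvation model based on density) continuum model of toluene at B3LYP-D3(BJ)/def2-SVP, in electronic energy, moves the barrier, counted from the reactant at its lowest located minimum, by 0.3 kcal/mol: the two values count as about the same. Going from the gas phase to a conductor-like polarizable continuum model of acetonitrile at B3LYP-D3(BJ)/def2-SVP, in electronic energy, moves the barrier, counted from the reactant at its lowest located minimum, by 0.3 kcal/mol: the two values count as about the same. Going from the gas phase to the SMD (solvation model based on density) continuum model of acetonitrile at B3LYP-D3(BJ)/def2-SVP, in electronic energy, moves the barrier, counted from the reactant at its lowest located minimum, by 0.4 kcal/mol: the two values count as about the same.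

Where does the step lead? The path shows a 3.5 kcal/mol reaction energy in electronic energy between the minima at the two ends of the path at B3LYP-D3(BJ)/def2-SVP in the gas phase. The step has a 3.4 kcal/mol reaction energy in electronic energy between the minima at the two ends of the path at ωB97M-V/def2-TZVP//B3LYP-D3(BJ)/def2-SVP in the gas phase.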